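On seeing `CC(C)c1cnc[c:2]([N:4]=[N+:3]=[N-:8])[n:9]1>>CC(C)c1cnc[c:2]2[n:4][n:3][n:8][n:9]12`, the forecaster reasoned that the azide on C2 would bend until its end nitrogen N8 reached over to the ring nitrogen N9.

The step drawn here, read from left to right, is an azide-tetrazole ring closure.

What should that motion cost? The forecaster judged that bending the azide away from a straight line would be the main expense. It assumed that the reactant would need to turn its azide toward N9 and that this would cost a little. It reasoned that an electron-poor ring would make N9 a weaker donor and would push the barrier up. From these costs it guessed a definite barrier in free energy.

What should the transition state look like? The forecaster pictured a strongly bent azide at that point. It expected N8 to stand short of a finished single bond to N9 but much nearer than in the turned reactant. That would put the transition state midway along the path. The forecaster concluded that the transition state would be central. It also guessed a definite length for the forming bond N9-N8.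

What do the drawn structures settle? The reactant has a single six-membered ring that bears an azide group and an isopropyl group. The azide sits on C2, right beside the ring nitrogen N9. N9-N8 forms in this step, and nothing is drawn as breaking. The product has a five-membered ring fused to the six-membered ring.

How many stages does the closure pass through? The path has a single stage. The saddle point on it carries a single imaginary frequency of 287i cm-1.

How close do the two nitrogens come at that saddle point? The optimised structure has N9-N8 measuring 1.96 Å at the transition state. The forecast of 2.05 Å for N9-N8 proved 0.09 Å too long, which counts as a hit. The closed ring then has N9-N8 measuring 1.35 Å at the product end of the path.

What happens to the charge on the two atoms that meet? By bond order is meant the Wiberg bond order in the IAO basis, by charge the IAO charge, at B3LYP-D3(BJ)/def2-SVP. For the ring nitrogen the calculation runs from -0.31 e on N9 at the reactant end of the path to -0.17 e on N9 at the transition state. For the end nitrogen of the azide it runs from -0.13 e on N8 at the reactant end of the path to -0.08 e on N8 at the transition state.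

How far has the new bond come at the saddle point? The computed structure has a bond order of 0.47 for N9-N8, and N9-N8 has covered 38% of the way to its product bond order. Two other bonds of the closing ring stand at a bond order of 1.20 for C2-N4 and a bond order of 2.07 for N3-N8. The blind forecast that the transition state would be central does not hold: the transition state is early.

What remains is the energy. Unless something else is named, an energy here is a free energy (harmonic, 1 M) at ωB97M-V/def2-TZVP on geometries from B3LYP-D3(BJ)/def2-SVP in the gas phase and a barrier is counted from the reactant at its lowest located minimum.

Where does the closed form stand against the open azide? The calculation has a reaction energy that comes to -0.6 kcal/mol between the reactant and the product, each at its lowest located minimum, in free energy (harmonic, 1 M) at ωB97M-V/def2-TZVP//B3LYP-D3(BJ)/def2-SVP in the gas phase.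

How high is the climb to the saddle point? The path carries a barrier of 20.8 kcal/mol above the reactant at its lowest located minimum, in free energy (harmonic, 1 M) at ωB97M-V/def2-TZVP//B3LYP-D3(BJ)/def2-SVP in the gas phase. The blind forecast of 24.0 kcal/mol for the barrier in free energy (harmonic, 1 M) above the reactant at its lowest located minimum at ωB97M-V/def2-TZVP//B3LYP-D3(BJ)/def2-SVP in the gas phase proved 3.2 kcal/mol too high.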